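`Cl[c:6]1o[cH:4][cH:3][cH:8]1.O=C[C:5](F)=[CH2:2]`

Let me set out the bonds. C6-C2 forms. C4-C5 forms. Those are the two new bonds. Around them, C6-C8 drops to a single bond, C3-C4 drops to a single bond, C2-C5 drops to a single bond, and C8-C3 rises to a double bond.

Now the molecules. The furan ring of `Cl[c:6]1o[cH:4][cH:3][cH:8]1` carries chlorine on C6, next to the ring oxygen; C4 sits on the other side of that oxygen. The alkene `O=C[C:5](F)=[CH2:2]` has a methylene end, C2, and a carbon C5 that bears both fluorine and the aldehyde group. I join C2 to C6 and C5 to C4. That gives `O=C[C@:5]1(F)[C@H:4]2O[C@:6](Cl)([CH:8]=[CH:3]2)[CH2:2]1`, with the oxygen as a bridge between C4 and C6. The reacting atoms form a ring of six atoms at the transition state, which is endo, with the alkene partner s-cis.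

That settles the step. What is open is the height. How high is the saddle point? And above what is it counted?

I fix the convention once: what follows is electronic energy at ωB97M-V/def2-TZVP on geometries from B3LYP-D3(BJ)/def2-SVP in the gas phase wherever nothing else is named, with each barrier counted from the separated molecules.

With that in hand, the calculation yields a barrier of 19.1 kcal/mol in electronic energy above the separated molecules at ωB97M-V/def2-TZVP//B3LYP-D3(BJ)/def2-SVP in the gas phase.

That is one starting point of the count. There is a second one, and from it I get a barrier of 23.9 kcal/mol in electronic energy above the complex of the two partners at ωB97M-V/def2-TZVP//B3LYP-D3(BJ)/def2-SVP in the gas phase.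

How far apart do the two zeros lie at the level that supplied the geometries? Here counted from the complex of the two partners the barrier in electronic energy at B3LYP-D3(BJ)/def2-SVP in the gas phase is 6.7 kcal/mol higher than counted from the separated molecules. The depth of the complex is no sharp number here: in a double-zeta basis close partners borrow each other's basis functions, and that lowers both the complex and the transition state by a few kcal/mol against the separated molecules.

Next question: what do other levels say on the same geometries? I go back to the separated molecules as zero and put them side by side: keeping the structures of the saddle point and of the minima on both sides as B3LYP-D3(BJ)/def2-SVP gave them, the barrier in electronic energy above the separated molecules in the gas phase is 14.6 kcal/mol at B3LYP-D3(BJ)/def2-SVP, 21.9 kcal/mol at B3LYP/6-31G(d), 13.5 kcal/mol at B3LYP-D3(BJ)/6-31G(d), 19.1 kcal/mol at M06-2X/def2-TZVP and 19.1 kcal/mol at ωB97M-V/def2-TZVP.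

Now each shift against the geometry's own level, one at a time. To begin, in electronic energy in the gas phase, the change from B3LYP-D3(BJ)/def2-SVP to B3LYP/6-31G(d)//B3LYP-D3(BJ)/def2-SVP raises the barrier, counted from the separated molecules, by 7.3 kcal/mol.

Then comes the next one: in electronic energy in the gas phase, the change from B3LYP-D3(BJ)/def2-SVP to B3LYP-D3(BJ)/6-31G(d)//B3LYP-D3(BJ)/def2-SVP lowers the barrier, counted from the separated molecules, by 1.1 kcal/mol.

And for the third shift, in electronic energy in the gas phase, the change from B3LYP-D3(BJ)/def2-SVP to M06-2X/def2-TZVP//B3LYP-D3(BJ)/def2-SVP raises the barrier, counted from the separated molecules, by 4.5 kcal/mol.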